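`C[C:3]#[N+:2][O-:6].O=[N+]([O-])/[CH:4]=[CH:5]/C(F)(F)F>>C[C:3]1=[N:2][O:6][C@H:5](C(F)(F)F)[C@H:4]1[N+](=O)[O-]`

`C[C:3]#[N+:2][O-:6].O=[N+]([O-])/[CH:4]=[CH:5]/C1CC1>>C[C:3]1=[N:2][O:6][C@@H:5](C2CC2)[C@@H:4]1[N+](=O)[O-]`

Taken from left to right as drawn, the one reaction is a 1,3-dipolar cycloaddition of a nitrile oxide to an alkene and so is the other.

Same in both members: the left-hand side holds two separate molecules, and one of them is the identical nitrile oxide, with a methyl group on C3, C3 triple-bonded to N2, and N2 bonded to O6, a formal plus on N2 and a formal minus on O6. The other molecule is in each case an alkene, with its double bond between C4 and C5 and a nitro group on C4. The right-hand side of each is a single molecule with a ring of five atoms, running C3, N2, O6, C5, C4 and back to C3. Bonds the right-hand side has and the left-hand side lacks: C3-C4 forms, and O6-C5 forms. C3-N2 drops to a double bond, and C4-C5 drops to a single bond. The formal charges on N2 and O6 are gone. The one thing changed is the group on C5: the trifluoromethyl member carries a trifluoromethyl group there, the cyclopropyl member a cyclopropyl group. On the left-hand side, that group sits directly on an alkene carbon whose bonds change. On the right-hand side, it sits on that same atom, now a ring carbon bonded to O6 and C4.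

One definition serves both members: right-hand side less left-hand side, taken between the separate, relaxed molecules of the two sides; only the level changes; the reaction energies stay electronic and in the gas phase; reaction energies are ranked with their signs, the more negative being the lower, and not ranked at 1.0 kcal/mol or less apart; at neither level is a structure relaxed again: reactants and products stand as optimised at B3LYP-D3(BJ)/def2-SVP.

At B3LYP-D3(BJ)/def2-SVP, -44.6 kcal/mol is computed as the reaction energy of the trifluoromethyl member, -39.6 kcal/mol as that of the cyclopropyl member; the difference comes to 5.0 kcal/mol, and the lower value belongs to the trifluoromethyl member.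

Taken at B3LYP-D3(BJ)/def2-TZVP, the reaction energy is -39.1 kcal/mol in the trifluoromethyl member's case and -34.3 kcal/mol in the cyclopropyl member's: a difference of 4.8 kcal/mol, and the trifluoromethyl member lies lower.

The difference, the cyclopropyl member's reaction energy less the trifluoromethyl member's, is what a formal exchange would cost or give: the cyclopropyl member's reaction forwards together with the trifluoromethyl member's backwards.

From B3LYP-D3(BJ)/def2-SVP to B3LYP-D3(BJ)/def2-TZVP, +5.5 kcal/mol is the shift of the trifluoromethyl member's reaction energy and +5.3 kcal/mol that of the cyclopropyl member's; that takes the difference from +5.0 kcal/mol to +4.8 kcal/mol: a change of 0.2 kcal/mol.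

Within the class (865 counted pairs from 961 reactions), this change of level shifts a reaction energy by 4.4 kcal/mol and the difference within a pair by 0.5 kcal/mol, median sizes; in eight pairs out of ten the difference changes by at most 0.9 kcal/mol; of 624 pairs with a lower member at B3LYP-D3(BJ)/def2-SVP, that member is still the lower at B3LYP-D3(BJ)/def2-TZVP in 541, the other one in none, and the call is too close in 83; that count includes this pair.

If the pair is a new one of this class, the difference at B3LYP-D3(BJ)/def2-SVP serves as the estimate at B3LYP-D3(BJ)/def2-TZVP, to within 0.9 kcal/mol eight times out of ten; of the 624 ranked pairs the ranking survives in 541; the 0.5 kcal/mol of a difference compares with 4.4 kcal/mol for a reaction energy on its own: at least double; what is measured is the change of level, not the error of either level.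

The rule, applied to this pair, misses by 0.2 kcal/mol, within the 0.9 kcal/mol allowed; at B3LYP-D3(BJ)/def2-SVP as at B3LYP-D3(BJ)/def2-TZVP, the lower reaction energy belongs to the trifluoromethyl member.

How often such an estimate holds was counted on some computed cases of the class; for further cases it may hold less often.

On the same geometries the more reliable ωB97M-V/def2-TZVP gives reaction energies of -50.3 kcal/mol for the trifluoromethyl member and -45.9 kcal/mol for the cyclopropyl member.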